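The bonds to be made and broken stand in the labelled reaction `O=[S:3]1CCC1.Fc1c(F)c(F)c([C:5](=[O:6])[O:9][OH:1])c(F)c1F>>O=[S:3]1(=[O:1])CCC1.Fc1c(F)c(F)c([C:5]([OH:6])=[O:9])c(F)c1F`: S3-O1 and H1-O6 form, O1-H1 and O1-O9 break. The sulfoxide is drawn as a four-membered ring holding one sulfur and three carbons, and the peracid carries a benzene ring with five fluorines. O1 leaves O9 and ends on S3, while H1 passes from O1 to O6. Around C5, C5-O6 drops to a single bond and O9-C5 rises to a double bond. As drawn, from left to right, this step is an oxidation of a sulfoxide to a sulfone by a peracid. The barrier is computed for the neutral sulfoxide and the neutral peracid in the gas phase, so it gives no rate, and this step alone does not show how a sulfoxide compares with its sulfide. Is the barrier of this saddle point one number or several? How high is it, and what becomes of it when the kind of energy, the level or the medium is changed?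

To begin with one definite figure, here the level is ωB97M-V/def2-TZVP//B3LYP-D3(BJ)/def2-SVP in the gas phase, energies are told in electronic energy and a barrier is measured from the separated molecules, save where something else is named. The calculation finds a 15.3 kcal/mol barrier at ωB97M-V/def2-TZVP//B3LYP-D3(BJ)/def2-SVP in the gas phase, in electronic energy, above the separated molecules. Zero-point energy brings a 15.5 kcal/mol barrier at ωB97M-V/def2-TZVP//B3LYP-D3(BJ)/def2-SVP in the gas phase, in electronic energy with zero-point energy, above the separated molecules. Enthalpy comes to a 15.6 kcal/mol barrier at ωB97M-V/def2-TZVP//B3LYP-D3(BJ)/def2-SVP in the gas phase, in enthalpy, above the separated molecules. Free energy opens with a 26.9 kcal/mol barrier at ωB97M-V/def2-TZVP//B3LYP-D3(BJ)/def2-SVP in the gas phase, in free energy (harmonic, 1 atm), above the separated molecules. Treating the low modes separately yields a 28.7 kcal/mol barrier at ωB97M-V/def2-TZVP//B3LYP-D3(BJ)/def2-SVP in the gas phase, in free energy (low modes after Grimme, 1 atm), above the separated molecules. The standard state is the remaining choice. The standard state of a free energy for dissolved molecules is the reference concentration at which each species is taken to be present. On the new standard state, the harmonic treatment yields a 25.0 kcal/mol barrier at ωB97M-V/def2-TZVP//B3LYP-D3(BJ)/def2-SVP in the gas phase, in free energy (harmonic, 1 M), above the separated molecules. The low-mode treatment on that state comes to a 26.8 kcal/mol barrier at ωB97M-V/def2-TZVP//B3LYP-D3(BJ)/def2-SVP in the gas phase, in free energy (low modes after Grimme, 1 M), above the separated molecules.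

The structures can stay as they are while the energy is evaluated anew. Keeping the structures of the saddle point and of the minima on both sides as B3LYP-D3(BJ)/def2-SVP gave them, the barrier in electronic energy above the separated molecules in the gas phase is 2.9 kcal/mol at B3LYP-D3(BJ)/def2-SVP, 7.2 kcal/mol at B3LYP/6-31G(d), 4.4 kcal/mol at B3LYP-D3(BJ)/def2-TZVP, 17.2 kcal/mol at M06-2X/6-31G(d) and 15.3 kcal/mol at ωB97M-V/def2-TZVP. Three of these values can then be set beside the value from the level of the geometry. In the first comparison, set against B3LYP-D3(BJ)/def2-SVP, B3LYP/6-31G(d)//B3LYP-D3(BJ)/def2-SVP raises the barrier, counted from the separated molecules, by 4.3 kcal/mol; both barriers are in electronic energy in the gas phase. In the second, set against B3LYP-D3(BJ)/def2-SVP, B3LYP-D3(BJ)/def2-TZVP//B3LYP-D3(BJ)/def2-SVP raises the barrier, counted from the separated molecules, by 1.5 kcal/mol; both barriers are in electronic energy in the gas phase. In the third, set against B3LYP-D3(BJ)/def2-SVP, M06-2X/6-31G(d)//B3LYP-D3(BJ)/def2-SVP raises the barrier, counted from the separated molecules, by 14.3 kcal/mol; both barriers are in electronic energy in the gas phase.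

The last variation is the medium, with two continuum treatments for each of two solvents. For the first solvent, going from the gas phase to a conductor-like polarizable continuum model of acetonitrile at B3LYP-D3(BJ)/def2-SVP, in electronic energy, raises the barrier, counted from the separated molecules, by 1.3 kcal/mol. In its second treatment, going from the gas phase to the SMD (solvation model based on density) continuum model of acetonitrile at B3LYP-D3(BJ)/def2-SVP, in electronic energy, raises the barrier, counted from the separated molecules, by 1.9 kcal/mol. Turning to the other solvent, going from the gas phase to a conductor-like polarizable continuum model of toluene at B3LYP-D3(BJ)/def2-SVP, in electronic energy, moves the barrier, counted from the separated molecules, by 0.7 kcal/mol: the two values count as about the same. In its second treatment, going from the gas phase to the SMD (solvation model based on density) continuum model of toluene at B3LYP-D3(BJ)/def2-SVP, in electronic energy, raises the barrier, counted from the separated molecules, by 1.3 kcal/mol.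

The path ends at `O=S1(=O)CCC1` and `O=C(O)c1c(F)c(F)c(F)c(F)c1F`. The step has a -79.9 kcal/mol reaction energy at ωB97M-V/def2-TZVP//B3LYP-D3(BJ)/def2-SVP in the gas phase, in electronic energy, between the minima at the two ends of the path. The path shows a -63.9 kcal/mol reaction energy at B3LYP-D3(BJ)/def2-SVP in the gas phase, in electronic energy, between the minima at the two ends of the path.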